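Student: In `CCO[C@@H:7]1[CH:6]=[C:1](C)[O:3]1>>CCO/[CH:7]=[CH:6]\[C:1](C)=[O:3]`, which bonds change, and how far along its path does the saddle point of this step lie?

Tutor: Take the bonds one at a time, by their atom labels. O3-C7 breaks. O3-C1 rises to a double bond. C6-C7 rises to a double bond. C1-C6 drops to a single bond.

The step drawn here, read from left to right, is a four-electron ring opening of a 2H-oxete.

Now let us walk through the drawings slowly. The reactant, `CCO[C@@H:7]1[CH:6]=[C:1](C)[O:3]1`, holds a ring of four atoms, and going around it we meet O3, C1, C6 and C7. Its one double bond lies between C1 and C6. The ring oxygen O3 is joined to both C1 and C7 by single bonds.

Next, look at what each ring atom carries. C7 is the saturated ring carbon: it bears one hydrogen and an ethoxy group, and it is the one stereocentre of the reactant. Counting the ring oxygen, C7 is therefore bonded to two oxygen atoms. Its neighbour C6 bears one hydrogen. C1 bears a methyl group. O3 has only its two ring bonds.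

The product, `CCO/[CH:7]=[CH:6]\[C:1](C)=[O:3]`, is an open chain with no ring left. Reading along it, the ethoxy oxygen is attached to C7, C7 is doubly bonded to C6, and C6 is singly bonded to C1. C1 is now a ketone carbon, doubly bonded to O3 and still holding its methyl group. As drawn, the ethoxy group and C1 stand on the same side of the double bond between C6 and C7. C7 keeps its hydrogen and its ethoxy group, and C6 keeps its hydrogen. The step joins no pair of atoms that were apart in the reactant. The four ring atoms carry every bond that changes.

Counted from the minimum at the reactant end of the path, the energies are electronic, at B3LYP-D3(BJ)/def2-SVP in the gas phase; how far a bond has come is measured by the share made of its change in Wiberg bond order from end to end of the path. 17.3 kcal/mol is the barrier, -25.2 kcal/mol the reaction energy. The saddle point in numbers: O3-C7 2.13 Å (bond order 0.34). The 209 steps of its class, computed alike, have a median of 48% for how far the breaking bond has come at the saddle point, and eight of ten lie between 45% and 57%; here it is 64%: this step lies over the upper end of that span. These steps split at their median reaction energy, -27.6 kcal/mol: the more downhill half has its saddle points at a median of 48%, the other half at 50%: 2 points apart, the more downhill half the less far along, but step by step the tie is weak (a correlation of +0.23 between reaction energy and progress; under +0.50): in this class the two halves do not part clearly; this step is of the less downhill half. Its class beside two others computed alike, in the order of their median reaction energies; each gives that median and the median of how far the bonds have come at the saddle points: 223 steps of the kind a 1,3-dipolar cycloaddition of a nitrone to an alkyne: -43.3 kcal/mol, 31%; this step's own class, 209 steps: -27.6 kcal/mol, 48%; 58 steps of the kind a 1,5-electrocyclisation of a vinyldiazo compound to a 3H-pyrazole: -2.4 kcal/mol, 41%. Eight of ten or more of the steps of this step's class keep within 9 points of its median; allow for as much on a next step of the class. At the more reliable ωB97M-V/def2-TZVP the median reaction energy for the 1,5-electrocyclisation of a vinyldiazo compound to a 3H-pyrazole would be about -9 kcal/mol in place of -2.4 kcal/mol.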